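How high is the barrier of this step, and from where should I count it?

Let us begin with the drawing: `O=[N+]([O-])c1ccc([C:4]#[N+:6][O-:8])cc1.FC(F)(F)[C:7]#[CH:2]>>O=[N+]([O-])c1ccc(-[c:4]2[n:6][o:8][cH:2][c:7]2C(F)(F)F)cc1`. On the left, C4 carries a phenyl ring with a nitro group at its para position, and C4 is triply bonded to N6. N6 bears a formal positive charge and carries O8, which bears a formal negative charge. In the other partner, C7 bears the trifluoromethyl group and is triply bonded to C2, which bears one hydrogen. Two new bonds must form, C4-C7 and O8-C2. The product holds a five-membered ring, with the nitrophenyl ring on one of its carbons and the trifluoromethyl group on the neighbouring one.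

As drawn, from left to right, this step is a 1,3-dipolar cycloaddition of a nitrile oxide to an alkyne.

A blind forecaster reasoned that the nitro group and the trifluoromethyl group would each make their partner electron-poor. It argued that two such partners would pair less well, so the barrier should lie a little above that of an unsubstituted pair. For the energy of the whole step, the forecaster reasoned that trading two pi bonds for two sigma bonds would drive the reaction, and that forming the new heterocycle directly would add to that drive. It expected the electron-poor partners to reduce the drive slightly.

Now to the energies: the setting, unless another is named: electronic energy, ωB97M-V/def2-TZVP//B3LYP-D3(BJ)/def2-SVP, the gas phase, with a barrier measured from the separated molecules. The climb to the saddle point comes out as an 11.4 kcal/mol barrier above the separated molecules, in electronic energy at ωB97M-V/def2-TZVP//B3LYP-D3(BJ)/def2-SVP in the gas phase. The blind forecast of 13.0 kcal/mol for the barrier in electronic energy above the separated molecules at ωB97M-V/def2-TZVP//B3LYP-D3(BJ)/def2-SVP in the gas phase turned out 1.6 kcal/mol too high, which counts as a hit.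

That answers how high, for one zero. The partners also form a complex at the reactant end of the path, and that minimum is a starting point of its own. The same saddle point then carries a 16.2 kcal/mol barrier above the complex of the two partners, in electronic energy at ωB97M-V/def2-TZVP//B3LYP-D3(BJ)/def2-SVP in the gas phase.

How far apart do the two zeros lie? Counted from the complex of the two partners the barrier in electronic energy at B3LYP-D3(BJ)/def2-SVP in the gas phase is 7.0 kcal/mol higher than counted from the separated molecules. Keep basis-set superposition in mind: with a double-zeta basis, partners that sit close use each other's basis functions, so the complex and the saddle point both come out a few kcal/mol too low relative to the separated molecules.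

Now hold the structures still and change only the method. With the saddle point and the minima on both sides kept as optimised at B3LYP-D3(BJ)/def2-SVP, the barrier in electronic energy above the separated molecules in the gas phase comes to 7.5 kcal/mol at B3LYP-D3(BJ)/def2-SVP, 12.4 kcal/mol at B3LYP/6-31G(d), 5.8 kcal/mol at B3LYP-D3(BJ)/6-31G(d), 14.8 kcal/mol at ωB97X-D/def2-TZVP and 11.4 kcal/mol at ωB97M-V/def2-TZVP. Take the shifts one at a time: going from B3LYP-D3(BJ)/def2-SVP to B3LYP/6-31G(d)//B3LYP-D3(BJ)/def2-SVP, in electronic energy in the gas phase, raises the barrier, counted from the separated molecules, by 4.9 kcal/mol. Next, going from B3LYP-D3(BJ)/def2-SVP to B3LYP-D3(BJ)/6-31G(d)//B3LYP-D3(BJ)/def2-SVP, in electronic energy in the gas phase, lowers the barrier, counted from the separated molecules, by 1.7 kcal/mol. The third entry is this: going from B3LYP-D3(BJ)/def2-SVP to ωB97X-D/def2-TZVP//B3LYP-D3(BJ)/def2-SVP, in electronic energy in the gas phase, raises the barrier, counted from the separated molecules, by 7.3 kcal/mol.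

Last comes the surrounding medium. The barrier, counted from the separated molecules, rises by 2.4 kcal/mol on the way from the gas phase into a conductor-like polarizable continuum model of acetonitrile, at B3LYP-D3(BJ)/def2-SVP, in electronic energy, and the barrier, counted from the separated molecules, rises by 2.2 kcal/mol on the way from the gas phase into the SMD (solvation model based on density) continuum model of acetonitrile, at B3LYP-D3(BJ)/def2-SVP, in electronic energy. Then comes the second solvent: the barrier, counted from the separated molecules, rises by 1.3 kcal/mol on the way from the gas phase into a conductor-like polarizable continuum model of toluene, at B3LYP-D3(BJ)/def2-SVP, in electronic energy, and the barrier, counted from the separated molecules, rises by 1.8 kcal/mol on the way from the gas phase into the SMD (solvation model based on density) continuum model of toluene, at B3LYP-D3(BJ)/def2-SVP, in electronic energy.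

Where does the step lead? The path closes with a reaction energy of -84.5 kcal/mol between the minima at the two ends of the path, in electronic energy at ωB97M-V/def2-TZVP//B3LYP-D3(BJ)/def2-SVP in the gas phase. The same path carries a reaction energy of -79.0 kcal/mol between the minima at the two ends of the path, in electronic energy at B3LYP-D3(BJ)/def2-SVP in the gas phase. The two sides show a reaction energy of -89.4 kcal/mol between the separate, relaxed molecules of the two sides, in electronic energy at ωB97M-V/def2-TZVP//B3LYP-D3(BJ)/def2-SVP in the gas phase. The blind forecast of -60.0 kcal/mol for the reaction energy in electronic energy between the separate, relaxed molecules of the two sides at ωB97M-V/def2-TZVP//B3LYP-D3(BJ)/def2-SVP in the gas phase turned out 29.4 kcal/mol too high.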